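I start with the drawing: `C[S:8]C1CC1.N#Cc1cccc([C:7](=[O:6])[O:5][OH:9])c1>>C[S@:8](C1CC1)=[O:9].N#Cc1cccc([C:7]([OH:6])=[O:5])c1`. S8 carries a methyl group and a cyclopropyl ring. On the other partner, C7 stands on a benzene ring that also holds a cyano group. C7 bears O6 as its carbonyl oxygen and O5 as the link to O9, and O9 bears H9.

The step drawn here, read from left to right, is an oxidation of a sulfide or thiophene at sulfur by a peracid.

Reading the two sides, I count two bonds that form, S8-O9 and H9-O6, and two that break, O9-H9 and O9-O5. C7-O6 drops to a single bond. O5-C7 gains double-bond character. So O9 ends on S8 and H9 ends on O6.

How high is the saddle point of this step? Which number do I call the barrier? Does that number stay put when I change the kind of energy? And from where do I count it?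

I fix the convention now. The level is ωB97M-V/def2-TZVP//B3LYP-D3(BJ)/def2-SVP in the gas phase and the energies are given in electronic energy, unless something else is named; a barrier is counted from the separated molecules.

I take the bare electronic energy as my base. The calculation finds a barrier in electronic energy above the separated molecules at ωB97M-V/def2-TZVP//B3LYP-D3(BJ)/def2-SVP in the gas phase that comes to 10.6 kcal/mol. Zero-point energy comes next, and here I write down a barrier in electronic energy with zero-point energy above the separated molecules at ωB97M-V/def2-TZVP//B3LYP-D3(BJ)/def2-SVP in the gas phase that comes to 10.6 kcal/mol.

The enthalpy of activation is the enthalpy of the saddle point minus that of the starting point, the heat taken up at constant pressure on reaching it. For this step I note a barrier in enthalpy above the separated molecules at ωB97M-V/def2-TZVP//B3LYP-D3(BJ)/def2-SVP in the gas phase that comes to 10.7 kcal/mol.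

I move on to free energy and commit to a barrier in free energy (harmonic, 1 atm) above the separated molecules at ωB97M-V/def2-TZVP//B3LYP-D3(BJ)/def2-SVP in the gas phase that comes to 22.3 kcal/mol. The low modes get their own treatment, and that gives a barrier in free energy (low modes after Grimme, 1 atm) above the separated molecules at ωB97M-V/def2-TZVP//B3LYP-D3(BJ)/def2-SVP in the gas phase that comes to 23.8 kcal/mol.

The standard state is the last switch. Moving the same treatment to the other standard state, I arrive at a barrier in free energy (low modes after Grimme, 1 M) above the separated molecules at ωB97M-V/def2-TZVP//B3LYP-D3(BJ)/def2-SVP in the gas phase that comes to 21.9 kcal/mol. The harmonic treatment leaves me with a barrier in free energy (harmonic, 1 M) above the separated molecules at ωB97M-V/def2-TZVP//B3LYP-D3(BJ)/def2-SVP in the gas phase that comes to 20.4 kcal/mol.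

Now the zero. The two partners also form a complex, and I can count from there. Starting at that complex, I find a barrier in electronic energy above the complex of the two partners at ωB97M-V/def2-TZVP//B3LYP-D3(BJ)/def2-SVP in the gas phase that comes to 16.7 kcal/mol. On the same count, I write down a barrier in free energy (low modes after Grimme, 1 M) above the complex of the two partners at ωB97M-V/def2-TZVP//B3LYP-D3(BJ)/def2-SVP in the gas phase that comes to 17.0 kcal/mol.

How far apart do the two zeros lie? Counted from the complex of the two partners the barrier in electronic energy at B3LYP-D3(BJ)/def2-SVP in the gas phase is 10.5 kcal/mol higher than counted from the separated molecules. The depth of the complex is no sharp number here: in a double-zeta basis close partners borrow each other's basis functions, and that lowers both the complex and the transition state by a few kcal/mol against the separated molecules.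

Where does the step lead? The path ends with a reaction energy in electronic energy between the minima at the two ends of the path at B3LYP-D3(BJ)/def2-SVP in the gas phase that comes to -45.8 kcal/mol. The step has a reaction energy in electronic energy between the minima at the two ends of the path at ωB97M-V/def2-TZVP//B3LYP-D3(BJ)/def2-SVP in the gas phase that comes to -55.9 kcal/mol.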